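`CCCN(CCC)[C@@H]1CCn2c(ccc2[C:6](C(F)(F)F)=[O:2])C1.[FeH2:1]<-1<-2(<-[C-]#[O+])<-[P](CC[NH:8]1CC[P:7]2(C)C)(C)C`

Begin with the organic partner, a trifluoromethyl ketone: C6 carries O2 and a trifluoromethyl group and is bonded to a pyrrole ring, and that ring is fused to a second ring bearing a dipropylamino group. Neither C6 nor O2 is bonded to Fe1 in the drawing. Read the step with care: `CCCN(CCC)[C@@H]1CCn2c(ccc2[C:6](C(F)(F)F)=[O:2])C1.[FeH2:1]<-1<-2(<-[C-]#[O+])<-[P](CC[NH:8]1CC[P:7]2(C)C)(C)C>>CCCN(CCC)[C@@H]1CCn2c(ccc2[C@H:6](C(F)(F)F)[O-:2])C1.[FeH+:1]<-1<-2(<-[P](C)(CC[NH:8]1CC[P:7]2(C)C)C)<-[C-]#[O+]`. At the start the two drawn molecules form a single complex. What sits on the metal? In the starting complex Fe1 bears carbon monoxide and an amine pincer with two dimethylphosphino arms. Hydrides H1a and H1b are bonded to Fe1 as well, and H8 is bonded to N8 of the pincer. What moves? As the drawing has it, C6-H1a forms, and Fe1-H1a breaks. The step is a hydride transfer from iron to a carbonyl carbon, which gives an ion pair. All three points were calculated with paired spins, as a singlet. OrbMol v2 (a neural network potential) yielded both geometries and energies. Keep the drawing before you as you follow the reasoning of the forecaster.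

The forecaster was given the structures, the type of step, the method and a remark on the start, and no number. The forecaster judged H1a strongly activated, reasoning that it likely sat opposite the hydride H1b, a strong bond-weakening partner, while the phosphine arms and the amine pushed in further electron density that carbon monoxide could only partly withdraw. It also judged C6 a strong acceptor, made very electrophilic by the trifluoromethyl group and tempered somewhat by the electron-rich pyrrole ring. It expected H8 to hydrogen-bond to O2 and to tighten as negative charge built on that oxygen, which placed the carbonyl well for an outer-sphere transfer with no open site needed on the metal. From this it expected a low barrier, with some cost for separating charge in the gas phase. For the product it weighed the lost metal bond and the charge separation against the new carbon-hydrogen bond, the stabilizing trifluoromethyl group and the attraction within the pair, and it concluded that the step came out roughly thermoneutral, slightly uphill. It reasoned that the need to build up charge put the saddle point at a middle position rather than a very early one.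

Turn now to the calculation, and take the saddle point first. Where is the moving hydrogen? C6-H1a is 1.74 Å at the saddle point, and Fe1-H1a is 1.67 Å in the transition structure. The guess of 1.58 Å for C6-H1a at the transition state proved 0.16 Å too short, and on Fe1-H1a in the transition structure the forecaster said 1.68 Å, which is 0.01 Å too long. What about the amine proton? O2···H8 reads 1.82 Å at the transition state, and at the saddle point N8-H8 comes to 1.03 Å. And the carbonyl? At the saddle point O2-C6 measures 1.24 Å. What of the other bonds to iron? At the transition state Fe1-H1b stands at 1.54 Å. At the saddle point Fe1-P7 measures 2.20 Å, and Fe1-N8 reads 2.07 Å in the transition state.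

Where does the step finish? The drawing omits it, but at the end H1a is still held by Fe1 as well. At the end H8 is still on N8 and holds O2, and the two ions lie together as a pair. No bond lengths are given for the start and the end, as too few were checked.

What about the energies? OrbMol v2 imitates ωB97M-V/def2-TZVPD; a small network taught at this level on like steps corrected its electronic energies. Zero-point energy is not part of the electronic energies, while a hydrogen moves in this step. Barriers are counted from the first minimum, in gas-phase electronic energy. This step has an activation barrier of 1.3 kcal/mol. One arrangement and conformer of the partners was followed, and a lower one is not ruled out. On the barrier the forecaster gave 9.0 kcal/mol, which is 7.7 kcal/mol too high. And the balance of the step? The step ends 7.3 kcal/mol below its start, and you read off a return barrier of 8.6 kcal/mol. The guess of 1.0 kcal/mol for end minus start proved 8.3 kcal/mol too high. One barrier of the step, forward or back, is near the error of the method. Only this step of the cycle was computed.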